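The azide `COC(=O)[N:1]=[N+:9]=[N-:8]` carries the ester group on N1, the nitrogen at one end of its chain of three; N9 stands in the middle, and N8, at the other end, bears no substituent. The alkene `CC(=O)N[CH:5]=[CH2:7]` carries the acetamido group on C5, attached through its nitrogen, and C7 is an unsubstituted methylene end. Each partner offers two ends, one substituted and one bare, and these can pair in two ways. Both pairings give a drawn product with a five-membered ring.

One way is the substituted carbon at terminal nitrogen path, `COC(=O)[N:1]=[N+:9]=[N-:8].CC(=O)N[CH:5]=[CH2:7]>>COC(=O)[N:1]1[N:9]=[N:8][C@H:5](NC(C)=O)[CH2:7]1`. Here N1-C7 forms and N8-C5 forms, placing the acetamido group on the ring carbon bonded to N8. The other way is the substituted carbon at substituted nitrogen path, `COC(=O)[N:1]=[N+:9]=[N-:8].CC(=O)N[CH:5]=[CH2:7]>>COC(=O)[N:1]1[N:9]=[N:8][CH2:7][C@H:5]1NC(C)=O`. Here N1-C5 forms and N8-C7 forms, placing the acetamido group on the ring carbon bonded to N1. On each path C5-C7 drops to a single bond and N1-N9 drops to a single bond. The same atoms enter both rings, and the two products differ in the position of the acetamido group.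

What can be expected from these structures alone? The forecaster reasoned that the acetamido nitrogen would push its lone pair into the double bond. It reasoned that C7 would then be the nucleophilic end, and that C5 would be comparatively electron-poor. The forecaster thought that the ester group on N1 would make the azide electron-poor, and that the donation would run from the alkene into the empty orbital of the azide. The forecaster argued that N8 would be the electrophilic end of the azide. It reasoned that N8-C7 should be the leading bond, and that the acetamido nitrogen would stabilize the partial positive charge building at C5. The forecaster judged that the other pairing would set the nucleophilic carbon against the less electrophilic nitrogen, and that neither substituent could stabilize that transition state. The forecaster expected that the substituted carbon at substituted nitrogen path would have the lower barrier, and that the gap between the two barriers would be a clear one.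

Unless something else is named, an energy here is an electronic energy at ωB97M-V/def2-TZVP on geometries from B3LYP-D3(BJ)/def2-SVP in the gas phase and a barrier is counted from the separated molecules. The blind forecast that the substituted carbon at substituted nitrogen path would have the lower barrier holds: the barrier in electronic energy above the separated molecules at ωB97M-V/def2-TZVP//B3LYP-D3(BJ)/def2-SVP in the gas phase on the substituted carbon at substituted nitrogen path, 19.9 kcal/mol, is lower than that on the substituted carbon at terminal nitrogen path, 25.2 kcal/mol. For the size of the gap, the blind forecast of 4.0 kcal/mol for the gap by which the substituted carbon at substituted nitrogen path would lie below the other, both barriers taken in electronic energy above the separated molecules at ωB97M-V/def2-TZVP//B3LYP-D3(BJ)/def2-SVP in the gas phase, came out 1.3 kcal/mol too small, which counts as a hit.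

At each saddle point the reacting atoms form a ring of five atoms. Bond orders are Wiberg bond orders in the IAO basis, at B3LYP-D3(BJ)/def2-SVP. The calculation places the atoms of the forming bonds at 2.07 Å for N1-C7 and 2.24 Å for N8-C5 at the transition state of the substituted carbon at terminal nitrogen path. N1-C7 and N8-C5 are about equally far along at the transition state of the substituted carbon at terminal nitrogen path, and the two forming bonds have made 35% of their change in bond order on average at the transition state of the substituted carbon at terminal nitrogen path. The rival saddle point has 2.26 Å for N1-C5 and 2.09 Å for N8-C7 at the transition state of the substituted carbon at substituted nitrogen path. At the transition state of the substituted carbon at substituted nitrogen path, N8-C7 is further along than N1-C5, and the two forming bonds have made 33% of their change in bond order on average at the transition state of the substituted carbon at substituted nitrogen path.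

The substituted carbon at substituted nitrogen path is favoured over the substituted carbon at terminal nitrogen path, of the paths computed. In the calculation, the barrier in electronic energy above the separated molecules at ωB97M-V/def2-TZVP//B3LYP-D3(BJ)/def2-SVP in the gas phase of the substituted carbon at terminal nitrogen path lies 5.3 kcal/mol above that of the substituted carbon at substituted nitrogen path.

How far along the path do the two saddle points stand? The mean share of their change in bond order that the two forming bonds have made at the transition state of the substituted carbon at substituted nitrogen path, 33%, and that at the transition state of the substituted carbon at terminal nitrogen path, 35%, are about the same. The transition state is early in both paths. How evenly do the two forming bonds move on each path? The synchronicity at the transition state of the substituted carbon at substituted nitrogen path, 0.77, is smaller than that at the transition state of the substituted carbon at terminal nitrogen path, 0.95.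

Each path ends in its own ring product, and the calculation finds that the reaction energy in electronic energy between the separate, relaxed molecules of the two sides at ωB97M-V/def2-TZVP//B3LYP-D3(BJ)/def2-SVP in the gas phase on the substituted carbon at terminal nitrogen path, -28.2 kcal/mol, is higher than that on the substituted carbon at substituted nitrogen path, -30.5 kcal/mol. The geometries themselves carry energies too: the barrier in electronic energy above the separated molecules at B3LYP-D3(BJ)/def2-SVP in the gas phase on the substituted carbon at terminal nitrogen path, 17.6 kcal/mol, is higher than that on the substituted carbon at substituted nitrogen path, 11.9 kcal/mol.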